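Start with the left side of this drawing, `O=C[C:5]#[N+:3][S-:9].C[C:8]1=[CH:7]CCCC1=O>>C[C@@:8]12C(=O)CCC[C@@H:7]1[S:9][N:3]=[C:5]2C=O`, and see what sits on the atoms that carry labels. In the sulfur-bearing molecule, C5 carries a formyl group and is triply bonded to N3. N3 bears the positive charge and holds S9, which bears the negative charge. So you have a chain of three atoms, C5, N3 and S9, with the formyl group at its carbon end. In the ring molecule, C8 carries a methyl group and stands next to the ring ketone. C7 carries one hydrogen and a ring methylene group, and a double bond joins C8 and C7.

The step drawn here, read from left to right, is a 1,3-dipolar cycloaddition of a nitrile sulfide to an alkene.

Now read the right side. Two new bonds form, C5-C8 and S9-C7. C8-C7 drops to a single bond, and C5-N3, drawn triple on the left, is drawn double on the right. Walk round the new ring and you pass from C8 to C5, on to N3, to S9, to C7 and back to C8. The six-membered carbon ring comes through whole, and you will find the formyl group still on C5 and the methyl group still on C8. That is what the drawing gives you.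

For the numbers you need two conventions. Barriers are counted from the complex of the two partners; unless something else is named they are given in electronic energy, in the gas phase, at B3LYP-D3(BJ)/def2-SVP. Also note that by bond order is meant the Wiberg bond order in the IAO basis.

Now keep your eye on C5-C8 and S9-C7 as you walk the path from the reactant end. The path runs in one stage. Where does the transition state lie? The transition state comes at 41% of the stretch of the path in which the bonds change. Judged by how far the bond changes have come, the transition state is early. Look at C5-C8 and S9-C7 there: how long are they, and how high is the energy? In the calculation, 41% into the stretch of the path in which the bonds change, the electronic energy at B3LYP-D3(BJ)/def2-SVP in the gas phase stands at 12.1 kcal/mol above the complex of the two partners; C5-C8 is 2.25 Å long (bond order 0.27), S9-C7 is 2.63 Å long (0.31).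

How high is the barrier? The calculation finds a barrier in electronic energy above the complex of the two partners at B3LYP-D3(BJ)/def2-SVP in the gas phase that comes to 12.1 kcal/mol. Beside it stands a barrier in electronic energy above the complex of the two partners at ωB97M-V/def2-TZVP//B3LYP-D3(BJ)/def2-SVP in the gas phase that comes to 14.2 kcal/mol.

Now go on to C5-C8 and S9-C7 at the close of that stretch, with the same two labels in view. On the computed path, 100% into the stretch of the path in which the bonds change, the electronic energy at B3LYP-D3(BJ)/def2-SVP in the gas phase stands at 20.1 kcal/mol below the complex of the two partners; C5-C8 is 1.59 Å long (bond order 0.91), S9-C7 is 2.06 Å long (0.87). The point at 100% of that stretch is not the path's end: its energy stands 7.0 kcal/mol above the minimum at the product end of the path. For the whole step, the calculation gives a reaction energy in electronic energy between the minima at the two ends of the path at B3LYP-D3(BJ)/def2-SVP in the gas phase that comes to -27.1 kcal/mol. For steps of this kind the more reliable ωB97M-V/def2-TZVP puts the reaction energy about 10 kcal/mol lower than B3LYP-D3(BJ)/def2-SVP does, which would make it about -37 kcal/mol for this step.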